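`[Rh+2:1]<-1<-2<-3<-4([O:5]C(C)=[O:6])(<-[cH]5[cH]1[cH-]4[cH]3[cH]25)<-[n:2]1c(c(C#N)c(=O)[nH]c1SC[C@H]1CO1)-c1[cH:4]cccc1>>[Rh+2:1]1<-2<-3<-4<-5(<-[cH]6[cH]5[cH-]4[cH]2[cH]63)(<-[O:5]=C(C)[OH:6])<-[n:2]2c(-c3cccc[c:4]31)c(C#N)c([nH]c2SC[C@@H]1OC1)=O` From the oxirane ring, a methylene group leads to a sulfur atom on the pyrimidinone, which also carries a cyano group and a carbonyl group. The carbon beside N2 bears a phenyl ring in which C4 holds H4, and N2 itself reaches Rh1. What happens here is a carbon-hydrogen cleavage at rhodium in which a bound carboxylate takes the hydrogen. In the drawing Rh1-C4 and H4-O6 form while C4-H4 breaks. At the start Rh1 bears cyclopentadienyl and acetate. At the start C4 touches Rh1, although the drawing gives no bond. The start is the form with one arm of the carboxylate free, and the cost of reaching it from the chelate is not counted. Behind both energies and geometries stands OrbMol v2, which is a neural network potential. The system holds one positive charge overall, and the counterion was left out.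

A blind forecast saw the drawing, the kind of step and a note on the starting form, and no number. The forecaster judged the cationic rhodium, held by a plain cyclopentadienyl ring, electrophilic enough to grip C4 firmly at the start, and with N2 anchoring the metal and the aryl ring folded towards a nearly formed metallacycle, a modest barrier seemed likely. O6 looked like a good internal base sitting beside H4, needing little reorganisation while O5 stayed on rhodium. The cyano and carbonyl groups seemed to help by making the metal more acidic, though turning the aryl ring towards the pyrimidinone was thought to cost a little. For the end, the forecaster reasoned that a strong rhodium-aryl bond and a neutral bound acid would nearly cancel the loss of an anionic oxygen donor and a weak arene contact, leaving a slight downhill lean. At the saddle point, the forecaster pictured Rh1-C4 nearly formed and C4-H4 clearly stretched, with the hydrogen roughly midway yet still nearer carbon.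

OrbMol v2 aims to copy ωB97M-V/def2-TZVPD; a small network trained at that level on like steps corrected the electronic energies. Zero-point energy is not part of the electronic energies, and a hydrogen moves in this step. The zero is the starting form, in gas-phase electronic energy. The step crosses a saddle point 7.8 kcal/mol above the start. A single starting conformer lies behind the barrier. The guess for the barrier, 10.0 kcal/mol, proved 2.2 kcal/mol too high. The end lies 12.5 kcal/mol below the start. The profile gives 20.3 kcal/mol for the reverse step. For the end minus the start the guess was -2.0 kcal/mol, 10.5 kcal/mol too high. Rh1-C4 is 2.49 Å before the step, 2.20 Å in the transition structure and 2.01 Å after the step. The forecast of 2.17 Å for Rh1-C4 in the transition structure came out 0.03 Å too short. C4-H4 moves from 1.08 Å before the step to 1.28 Å at the saddle point. For C4-H4 in the transition state the guess stood at 1.35 Å, 0.07 Å too long. H4-O6 moves from 1.37 Å at the transition state to 0.98 Å after the step, and the angle C4-H4-O6 measures 169° in the transition structure. Rh1-O5 moves from 2.03 Å before the step to 2.06 Å in the transition structure and to 2.14 Å after the step, and Rh1-N2 is 2.12 Å at the saddle point, against 2.11 Å before the step and 2.10 Å after the step. The angle O5-Rh1-C4 is 99° in the transition structure, and the angle N2-Rh1-C4 moves from 77° in the transition state to 78° after the step.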